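What happens to the bonds in the step `C[C:6]#[N+:1][O-:5].CC(=O)/[CH:2]=[CH:8]/C(F)(F)F>>CC(=O)[C@@H:2]1[O:5][N:1]=[C:6](C)[C@H:8]1C(F)(F)F`, and how high is its barrier?

Two bonds have to be made, C6-C8 and O5-C2, and the drawing marks none as broken outright. C6-N1 drops to a double bond, from the triple bond drawn on the left, and C8-C2 drops to a single bond. Now the two molecules. In the nitrile oxide, C6 carries a methyl group and is joined by the triple bond to N1, and N1 is joined to the terminal O5. N1 bears a formal positive charge and O5 a formal negative charge. In the alkene, C2 carries an acetyl group and C8 a trifluoromethyl group, each also carries one hydrogen, and the double bond is drawn trans. The two ends of the three-atom chain, C6 and O5, take up the two ends of the double bond, C8 and C2. The labels fix the pairing: the carbon end of the nitrile oxide goes to the carbon with the trifluoromethyl group, and the oxygen end goes to the carbon with the acetyl group. The product therefore has a ring of five atoms, running C2, O5, N1, C6, C8 and back to C2: three carbons, one nitrogen, one oxygen. N1 and O5 are joined by a single bond in the ring and bear no formal charge there, and the double bond of the ring lies between C6 and N1. The methyl group stays on C6, the acetyl group on C2 and the trifluoromethyl group on C8, and nothing changes within these three groups. C2 and C8 are now stereocentres, each drawn with a defined configuration. The arrow leads from the two molecules to the ring in a single step, with no intermediate drawn. At the transition state the reacting atoms form a ring of five atoms, and the carbonyl of the acetyl group is s-cis to the reacting C8-C2 double bond. What is left to answer is the height of the barrier.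

No structure was relaxed in a solvent: each number there rests on single points at the gas-phase geometries and is set against the gas phase; energies are electronic, at B3LYP-D3(BJ)/def2-SVP, the barrier counted from the complex of the two partners; 0.5 kcal/mol or less counts as about the same. The calculation finds a barrier of 12.0 kcal/mol in the gas phase. In the conductor-like model acetonitrile raises the barrier by 0.5 kcal/mol and toluene raises it by 0.2 kcal/mol: both count as about the same as in the gas phase. In SMD acetonitrile raises the barrier by 0.5 kcal/mol and toluene raises it by 0.6 kcal/mol: the first counts as about the same as in the gas phase. The conductor-like model and SMD lie within 0.5 kcal/mol of each other in the barrier, for each solvent. By charge is meant the IAO charge. The labelled atoms are C6, N1 and O5 of the nitrile oxide and C2 and C8 of the alkene, and at them C6-C8 and O5-C2 form, C6-N1 drops to a double bond and C8-C2 drops to a single bond. Signs aside, the labelled atoms bear about as much charge at the transition state as at the reactant end of the path: within 0.10 e. Take the 8,461 steps computed alike whose labelled atoms bear about as much charge, signs aside, at the transition state, within 0.10 e: in every 100 of them acetonitrile in the conductor-like model lowers the barrier in 54, leaves it about the same in 33 and raises it in 13; this step is among the 33 with about the same barrier; in SMD acetonitrile leaves this step's barrier about the same.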